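`O=C(C(F)(F)F)/[CH:8]=[S+:5]/[O-:7].FC(F)(F)C[C:6]#[CH:4]`

Both reactions start from the same molecule, `O=C(C(F)(F)F)/[CH:8]=[S+:5]/[O-:7]`, in which C8 is doubly bonded to S5, S5 carries O7, and C8 also bears a carbonyl group with its own trifluoromethyl group. Both partners of that molecule have a terminal carbon-carbon triple bond, C6 to C4, with a hydrogen on C4 and a methylene group on C6. The step as drawn for the trifluoromethyl member is `O=C(C(F)(F)F)/[CH:8]=[S+:5]/[O-:7].FC(F)(F)C[C:6]#[CH:4]>>O=C(C(F)(F)F)[C@H:8]1[S:5][O:7][CH:4]=[C:6]1CC(F)(F)F`. Two bonds form, C8-C6 and O7-C4, while C8-S5 drops to a single bond and C4-C6 drops to a double bond. The product carries no formal charges. Its ring has five atoms.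

The one change sits on the methylene group. In the trifluoromethyl member the partner is `[CH:4]#[C:6]CC(F)(F)F`, with a trifluoromethyl group on the methylene carbon; in the fluoro member it is `[CH:4]#[C:6]CF`, with a single fluorine on that carbon. The varied group is bonded to the carbon next to C6, and C6 gains a bond in the step. What does this change do to the barrier? Does it reach the new bond at C6 differently from the new bond at C4? Where does each reaction end?

Unless something else is named, an energy here is an electronic energy at ωB97M-V/def2-TZVP on geometries from B3LYP-D3(BJ)/def2-SVP in the gas phase and a barrier is counted from the separated molecules. Going from the trifluoromethyl member to the fluoro member lowers the barrier in electronic energy above the separated molecules at ωB97M-V/def2-TZVP//B3LYP-D3(BJ)/def2-SVP in the gas phase by 1.1 kcal/mol, from 22.7 kcal/mol to 21.6 kcal/mol.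

For the transition states, the charges are IAO charges and the bond orders are of Wiberg's kind, in the IAO basis, at B3LYP-D3(BJ)/def2-SVP. C8-C6 is the new bond at C6, beside the carbon that carries the varied group; O7-C4 closes at C4, at the other end of the triple bond. Has either one come further in either member? O7-C4 and C8-C6 are about equally far along at the transition state of the trifluoromethyl member, and at the transition state of the fluoro member, O7-C4 and C8-C6 are about equally far along. Side by side, the two members are about the same in the share of its change in bond order that C8-C6 has made, the share of its change in bond order that O7-C4 has made, the charge on C8, the charge on O7, the charge on C6 and the charge on C4, all at the transition state. Along the path as a whole, the transition state is early in both members.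

Where does the step end in each member? The reaction energy in electronic energy between the separate, relaxed molecules of the two sides at ωB97M-V/def2-TZVP//B3LYP-D3(BJ)/def2-SVP in the gas phase for the fluoro member, -55.5 kcal/mol, is lower than that for the trifluoromethyl member, -54.0 kcal/mol. Turning back to the barriers, the barrier in electronic energy above the separated molecules at B3LYP-D3(BJ)/def2-SVP in the gas phase for the trifluoromethyl member, 10.7 kcal/mol, and that for the fluoro member, 10.0 kcal/mol, are about the same.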